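How far has the silicon let go of its old carbon, and how far has it taken hold of its new one, when the step stands at its saddle point? Start with what you can read off the drawing: `c1cc(/[CH:1]=[CH:5]/[CH2:2][SiH3:7])co1>>c1cc([C@@H:1]([SiH3:7])[CH:5]=[CH2:2])co1`. As drawn, from left to right, this step is a 1,3-silyl shift of an allylsilane.

Follow the chain on the left side. Si7 sits on the methylene carbon C2, C2 is joined to C5, C5 is double-bonded to C1, and C1 carries the furan ring. Now look at the right side. Si7 sits on C1, which still carries the ring, and the double bond joins C5 and C2. What has to change? The bond Si7-C1 forms and the bond Si7-C2 breaks. In the same step, C5-C1 drops to a single bond and C2-C5 rises to a double bond. Two questions stand open for you. How long are the two silicon-carbon bonds at the saddle point, and how far has each one come?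

Take the lengths. The saddle point shows 2.33 Å for Si7-C1 and 2.41 Å for Si7-C2 at the transition state. For scale, you start from Si7-C2 measuring 1.90 Å at the reactant end of the path and you arrive at Si7-C1 measuring 1.92 Å at the product end of the path.

Now the second question. Bond orders are Wiberg bond orders in the IAO basis and charges are IAO charges, at B3LYP-D3(BJ)/def2-SVP. Si7-C1 stands at 26% of its change in bond order at the transition state, and Si7-C2 stands at 79% of its change in bond order. At the transition state, Si7-C2 is further along than Si7-C1.

What about the two carbon-carbon bonds of the chain? You find a C2-C5 bond order of 1.32 at the transition state and a C5-C1 bond order of 1.21. And where does the whole structure stand between the two ends? The saddle point is central, and the path has a single stage.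

Where does the charge go as the silicon crosses over? Compare each atom with itself. Si7 carries a charge of 0.63 e on Si7 at the reactant end of the path and then a charge of 0.73 e on Si7 at the transition state. C1 carries a charge of -0.15 e on C1 at the reactant end of the path and then a charge of -0.27 e on C1 at the transition state.

How high is the climb? Energies are given in free energy (harmonic, 1 M) at ωB97M-V/def2-TZVP//B3LYP-D3(BJ)/def2-SVP in the gas phase, unless something else is named, and a barrier is counted from the minimum at the reactant end of the path. For this shift the calculation gives a barrier of 47.7 kcal/mol in free energy (harmonic, 1 M) above the minimum at the reactant end of the path at ωB97M-V/def2-TZVP//B3LYP-D3(BJ)/def2-SVP in the gas phase. Does a polar continuum around the molecule matter? Going from the gas phase to the SMD (solvation model based on density) continuum model of acetonitrile at B3LYP-D3(BJ)/def2-SVP, in electronic energy, moves the barrier, counted from the reactant at its lowest located minimum, by 0.6 kcal/mol, which counts as about the same. And where does the step end? The computed path closes with a reaction energy in free energy (harmonic, 1 M) between the minima at the two ends of the path at ωB97M-V/def2-TZVP//B3LYP-D3(BJ)/def2-SVP in the gas phase that comes to 4.1 kcal/mol.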